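Look at what sits on the reacting atoms in `C=C[N:1]=[N+:2]=[N-:3].CN(C)[C:8]#[C:6]C>>C=C[n:1]1[n:2][n:3][c:6](C)[c:8]1N(C)C`. Take the azide on the left. N1 carries the vinyl group, N2 stands in the middle of the chain with the formal plus charge, and N3 is the end atom with the formal minus charge. Now take the alkyne. C8 carries the dimethylamino group and C6 carries a methyl group. Can you see what must happen at those atoms? Two bonds form, N1-C8 and N3-C6. The product on the right holds a five-membered ring. In that ring, the nitrogen with the vinyl group and the carbon with the dimethylamino group are neighbours.

As drawn, from left to right, this step is a 1,3-dipolar cycloaddition of an azide to an alkyne.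

So what is open? How high is the climb to the saddle point? And when somebody quotes "the barrier" of this step, which number do you hear? Let us fix the terms before we answer. The setting, unless another is named: electronic energy, ωB97M-V/def2-TZVP//B3LYP-D3(BJ)/def2-SVP, the gas phase, with a barrier measured from the complex of the two partners. In those terms, this step has a barrier that comes to 18.7 kcal/mol in electronic energy above the complex of the two partners at ωB97M-V/def2-TZVP//B3LYP-D3(BJ)/def2-SVP in the gas phase.

What happens to that number when you keep the geometries and change the level? On the geometries optimised at B3LYP-D3(BJ)/def2-SVP, the saddle point's and those of the minima on both sides, the barrier in electronic energy above the complex of the two partners in the gas phase comes to 13.0 kcal/mol at B3LYP-D3(BJ)/def2-SVP, 10.5 kcal/mol at B3LYP-D3(BJ)/6-31G(d), 20.3 kcal/mol at M06-2X/def2-TZVP, 17.0 kcal/mol at ωB97X-D/6-311+G(d,p) and 18.7 kcal/mol at ωB97M-V/def2-TZVP.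

How does each level stand against the one behind the geometries? Begin with the one that shares its functional. With B3LYP-D3(BJ)/def2-SVP as the reference, B3LYP-D3(BJ)/6-31G(d)//B3LYP-D3(BJ)/def2-SVP gives a barrier, counted from the complex of the two partners, that is 2.5 kcal/mol lower, in electronic energy in the gas phase. Now turn to a different functional. With B3LYP-D3(BJ)/def2-SVP as the reference, M06-2X/def2-TZVP//B3LYP-D3(BJ)/def2-SVP gives a barrier, counted from the complex of the two partners, that is 7.3 kcal/mol higher, in electronic energy in the gas phase. One more comparison of this kind remains. With B3LYP-D3(BJ)/def2-SVP as the reference, ωB97X-D/6-311+G(d,p)//B3LYP-D3(BJ)/def2-SVP gives a barrier, counted from the complex of the two partners, that is 4.0 kcal/mol higher, in electronic energy in the gas phase.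

What about a surrounding solvent? You can take the settings one at a time. Begin with the polarizable continuum. The barrier, counted from the complex of the two partners, moves by 0.9 kcal/mol on the way from the gas phase into a conductor-like polarizable continuum model of acetonitrile, at B3LYP-D3(BJ)/def2-SVP, in electronic energy: the two values count as about the same. Now keep the solvent and change the model. The barrier, counted from the complex of the two partners, falls by 1.1 kcal/mol on the way from the gas phase into the SMD (solvation model based on density) continuum model of acetonitrile, at B3LYP-D3(BJ)/def2-SVP, in electronic energy. Next, change the solvent. The barrier, counted from the complex of the two partners, moves by 0.4 kcal/mol on the way from the gas phase into a conductor-like polarizable continuum model of toluene, at B3LYP-D3(BJ)/def2-SVP, in electronic energy: the two values count as about the same. Then change the model once again. The barrier, counted from the complex of the two partners, moves by 0.5 kcal/mol on the way from the gas phase into the SMD (solvation model based on density) continuum model of toluene, at B3LYP-D3(BJ)/def2-SVP, in electronic energy: the two values count as about the same.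

And where does the step lead? It ends at the ring you read off the drawing. The step has a reaction energy of -67.1 kcal/mol in electronic energy between the minima at the two ends of the path at ωB97M-V/def2-TZVP//B3LYP-D3(BJ)/def2-SVP in the gas phase. It also has a reaction energy of -64.2 kcal/mol in electronic energy between the minima at the two ends of the path at B3LYP-D3(BJ)/def2-SVP in the gas phase.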